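The bonds to track in `CO[C:7](=O)[C@:3]1(C)[CH:9]=[CH:1][CH:4]=[C:5]1Br>>CO[C:7](=O)[C@:5]1(Br)[C:3](C)=[CH:9][CH:1]=[CH:4]1`: C7-C5 forms and C7-C3 breaks. The step drawn here, read from left to right, is a [1,5]-sigmatropic shift of an acyl group around a cyclopentadiene ring.

Notes for later, starting with the left side. The reactant has a five-membered carbon ring; going round it, the atoms are C3, C9, C1, C4 and C5, with C5 bonded back to C3. C3 is the one ring carbon with four single bonds. It carries the methyl group and the ester group, and the ester is joined through its carbonyl carbon, C7. Its two ring neighbours are C9 and C5. The two double bonds of the ring are C1-C9 and C5-C4. C5 carries the bromine atom, and C9, C1 and C4 carry one hydrogen each. C3 has four different groups on it and is drawn as a stereocentre.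

Now the right side. The product has the same five ring carbons in the same order. C5 is now the ring carbon with four single bonds, and it carries both the bromine atom and the ester group, again through C7. Its ring neighbours are C3 and C4. It has four different groups on it and is drawn as a stereocentre. C3 still carries the methyl group.

So the ester group moves from the methyl-bearing ring carbon to the bromine-bearing ring carbon right beside it. The methyl group stays on C3, the bromine atom stays on C5, and the three ring hydrogens stay where they were. The ester keeps its own atoms: the carbonyl oxygen and the methoxy group both remain on C7.

Bookkeeping for the ring: C3-C9 rises to a double bond. C4-C1 rises to a double bond. C5-C4 drops to a single bond. C1-C9 drops to a single bond. C3 and C5 stay bonded to each other throughout. That makes one bond formed, one broken and four ring bonds changing order, all in the same step. Both molecules are neutral and hold the same atoms.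

How far a bond has come means the share that it has made of its change in Wiberg bond order between the path's two ends; energies are electronic, at B3LYP-D3(BJ)/def2-SVP, in the gas phase, counted from the minimum at the reactant end of the path. 31.2 kcal/mol is the barrier, -1.5 kcal/mol the reaction energy. The saddle point has C7-C5 at 1.94 Å (bond order 0.40) and C7-C3 at 1.96 Å (bond order 0.39). 50%: so far, on the mean, the two forming and breaking bonds have come at the saddle point; over 97 steps of the class, computed alike, the median is 50%, and the middle eight tenths run from 48% to 52%: this step lies inside that span. Of these steps the half with a reaction energy of -1.7 kcal/mol or under has its saddle points at a median of 49%, the other half at 50%: within a point of each other: in this class the two halves do not part; this step is of the half with the higher reaction energies. Its class beside two others computed alike, in the order of their median reaction energies; each gives that median and the median of how far the bonds have come at the saddle points: a 1,3-dipolar cycloaddition of a nitrile oxide to an alkyne, 120 steps: -76.2 kcal/mol, 18%; a four-electron ring opening of a 2H-oxete, 210 steps: -27.6 kcal/mol, 48%; this step's class, 97 steps: -1.7 kcal/mol, 50%. Eight of ten or more of the steps of this step's class keep within 2 points of its median; allow for as much on a next step of the class.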